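What can be read off the drawing before any energy is asked for? In `CC[S-:9]` the sulfur S9 bears the negative charge and sits on an ethyl group. In `[CH3:7][F:5]` the carbon C7 bears three hydrogens and the fluorine F5, and nothing else. The products are `CC[S:9][CH3:7]` and `[F-:5]`. The S9-C7 bond forms and the C7-F5 bond breaks, in the same step, and the charge passes from sulfur to fluorine.

How high should the climb be? The forecaster reasoned that the sulfur anion is polarizable and a good nucleophile toward a methyl carbon. It reasoned that fluoride is a poor leaving group, that its bond to carbon is strong, and that this should push the barrier up. It also expected the polar medium to favour the localized charges of the two ends over the spread charge at the saddle point. For the reaction energy, the forecaster argued that the bond given up is stronger than the bond won. The forecaster thought that a well-solvated fluoride should still leave the step exothermic.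

A barrier means nothing until its convention is fixed: the level is ωB97M-V/def2-TZVP//B3LYP-D3(BJ)/ma-def2-SVP (with p functions on hydrogen) in a conductor-like polarizable continuum model of acetonitrile and the energies are given in electronic energy, unless something else is named; a barrier is counted from the separated molecules; the geometries were optimised in that medium too. For this saddle point the calculation finds a 20.5 kcal/mol barrier in electronic energy above the separated molecules at ωB97M-V/def2-TZVP//B3LYP-D3(BJ)/ma-def2-SVP (with p functions on hydrogen) in a conductor-like polarizable continuum model of acetonitrile. On the height of the climb, the blind forecast of 25.0 kcal/mol for the barrier in electronic energy above the separated molecules at ωB97M-V/def2-TZVP//B3LYP-D3(BJ)/ma-def2-SVP (with p functions on hydrogen) in a conductor-like polarizable continuum model of acetonitrile was 4.5 kcal/mol too high. Across the step the computed result is a reaction energy of -12.2 kcal/mol in electronic energy between the separate, relaxed molecules of the two sides at ωB97M-V/def2-TZVP//B3LYP-D3(BJ)/ma-def2-SVP (with p functions on hydrogen) in a conductor-like polarizable continuum model of acetonitrile. The blind forecast of -10.0 kcal/mol for the reaction energy in electronic energy between the separate, relaxed molecules of the two sides at ωB97M-V/def2-TZVP//B3LYP-D3(BJ)/ma-def2-SVP (with p functions on hydrogen) in a conductor-like polarizable continuum model of acetonitrile was 2.2 kcal/mol too high.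

How firmly does that one barrier stand when the method is exchanged? Keeping the structures of the saddle point and of the minima on both sides as B3LYP-D3(BJ)/ma-def2-SVP (with p functions on hydrogen) gave them, the barrier in electronic energy above the separated molecules in a conductor-like polarizable continuum model of acetonitrile is 15.8 kcal/mol at B3LYP-D3(BJ)/ma-def2-SVP (with p functions on hydrogen), 15.4 kcal/mol at B3LYP-D3(BJ)/def2-TZVP, 22.7 kcal/mol at M06-2X/def2-TZVP, 18.3 kcal/mol at PBE0-D3(BJ)/def2-TZVP and 20.5 kcal/mol at ωB97M-V/def2-TZVP.

What part belongs to the medium? For the medium of the geometries, going from the gas phase to a conductor-like polarizable continuum model of acetonitrile at B3LYP-D3(BJ)/ma-def2-SVP (with p functions on hydrogen), both on the geometries optimised in a conductor-like polarizable continuum model of acetonitrile, in electronic energy, raises the barrier, counted from the separated molecules, by 10.3 kcal/mol. With a second continuum, going from the gas phase to a conductor-like polarizable continuum model of dichloromethane at B3LYP-D3(BJ)/ma-def2-SVP (with p functions on hydrogen), both on the geometries optimised in a conductor-like polarizable continuum model of acetonitrile, in electronic energy, raises the barrier, counted from the separated molecules, by 9.3 kcal/mol. With the third, going from the gas phase to a conductor-like polarizable continuum model of water at B3LYP-D3(BJ)/ma-def2-SVP (with p functions on hydrogen), both on the geometries optimised in a conductor-like polarizable continuum model of acetonitrile, in electronic energy, raises the barrier, counted from the separated molecules, by 10.5 kcal/mol.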